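The question is which bonds change in the step `[H]/N=[CH:7]\[CH:9](C)[C:6]#[CH:2]>>[H]/N=[CH:7]\[CH:2]=[C:6]=[CH:9]C` and where its barrier lies among the steps of its class. The reactant is an imine that also holds a terminal alkyne. C9 is a saturated carbon and carries one hydrogen, a methyl group, the imine carbon C7 and the alkyne carbon C6. C7 carries one hydrogen and a double bond to a nitrogen that bears a hydrogen. C6 is joined by a triple bond to C2, and C2 carries one hydrogen at the open end of the chain. By its class are meant the steps of two public data sets, computed anew, that share its pattern of bonds formed, broken and changed in order between the same elements. The reactant and the product are isomers: one molecule goes in, one comes out, and no partner takes part. Four carbons react, C7, C9, C6 and C2, and in the reactant C9 links C7 to the alkyne. The C7-C9 bond breaks and the C7-C2 bond forms, so the imine carbon passes from C9 to the terminal carbon of the alkyne. C9-C6 rises to a double bond, and C2-C6 drops to a double bond. At the saddle point these four carbons form a ring of four atoms. The carbon-nitrogen double bond, the N-H bond and the hydrogen on C7 stay as drawn. New in the product is an allene running from C2 through C6 to C9, with C6 between two double bonds, C2 bearing the imine carbon and a hydrogen, and C9 bearing the methyl group and a hydrogen. Gas phase, electronic energies, barriers from the minimum at the reactant end of the path; the geometries come from B3LYP-D3(BJ)/def2-SVP. -0.8 kcal/mol: by so much this step's barrier moves from B3LYP/def2-SVP, 71.4 kcal/mol, to B3LYP-D3(BJ)/def2-SVP, 70.6 kcal/mol. The class's own record, 32 steps computed alike: a median move of -0.9 kcal/mol, eight of ten from -1.7 kcal/mol to -0.5 kcal/mol: this step lies inside that span. Add the class's median to a barrier at B3LYP/def2-SVP: in eight of ten or more of these steps the sum lay within 0.8 kcal/mol of the barrier at B3LYP-D3(BJ)/def2-SVP; on a next step of the class allow for as much. This step's own sum, 70.5 kcal/mol, misses its barrier at B3LYP-D3(BJ)/def2-SVP by 0.1 kcal/mol: within the allowance; with nothing added the two barriers lie 0.8 kcal/mol apart; this step is one of the 32 steps counted.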